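Along which path does `COC(=O)[c:5]1nc[cH:9][n:6][n:1]1.C1CC1[C:2]#[CH:4]>>COC(=O)[c:5]1nc[cH:9][cH:4][c:2]1C1CC1.[N:6]#[N:1]` run, which of its bonds have moved at the transition state, and how high is the climb?

The ester group sits on C5, which is bonded to N1 and to the third ring nitrogen. C9 carries a hydrogen and is bonded to N6, and N1 and N6 are bonded to each other. In the alkyne, C2 carries the cyclopropyl group and C4 a hydrogen. The ring of `COC(=O)[c:5]1nc[cH:9][n:6][n:1]1` has six atoms. In `COC(=O)[c:5]1nc[cH:9][cH:4][c:2]1C1CC1`, C2 and C4 stand in the ring in place of N1 and N6. The new bonds are C5-C2 and C9-C4. C5-N1 and N6-C9 break, and N1 and N6 leave as `N#N`.

From these structures the forecaster reasoned that the ester group and the ring nitrogens would make C5 the most electrophilic ring carbon. It reasoned that the cyclopropyl group would enrich C2 (probably a mistake, as such a donor mainly enriches the far carbon, C4), and that C5-C2 would therefore be the bond to lead. C5-N1 and N6-C9 should stay essentially intact at the transition state, and their cleavage should come only after the barrier. The forecaster expected one transition state on a path of two stages, carbon-carbon bond formation and then loss of dinitrogen. The forecaster concluded that the transition state would be early, since it would belong to the first stage of a long path. The forecaster reasoned that an alkyne would make a weaker partner than an alkene, and that the barrier would reflect this.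

As drawn, from left to right, this step is a Diels-Alder reaction of a triazine or pyridazine with an alkyne in which dinitrogen leaves in the same kinetic step. From the saddle point the path followed at this level leads down to the aromatic ring and N2 and passes the bicyclic adduct's geometry without stopping at a minimum.

By bond order is meant the Wiberg bond order in the IAO basis, by charge the IAO charge. Barriers are counted from the complex of the two partners; unless something else is named they are given in electronic energy, in the gas phase, at B3LYP-D3(BJ)/def2-SVP.

Where does the transition state lie? The transition state lies at 16% of the stretch of the path in which the bonds change. The bonds to look at there are the forming pair C5-C2 and C9-C4 and the breaking pair C5-N1 and N6-C9. In the calculation, at 16% of the stretch of the path in which the bonds change the electronic energy at B3LYP-D3(BJ)/def2-SVP in the gas phase is 22.9 kcal/mol above the complex of the two partners, with C5-C2 at 2.44 Å (bond order 0.23), C9-C4 at 2.00 Å (0.44), C5-N1 at 1.38 Å (1.25), N6-C9 at 1.39 Å (1.22). The forecaster's guess that C5-C2 would be the bond to lead does not hold: at the transition state C9-C4 is further along. Now the place of the saddle point on the way. The blind forecast that the transition state would be early holds: the four forming and breaking bonds have made 20% of their change in bond order at the transition state, on average: by that measure (under 40% early, over 60% late) it is early; where it lies on the way, in per cent of the stretch, is another measure.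

How high is the climb? The calculation gives a 26.6 kcal/mol barrier in electronic energy above the complex of the two partners at ωB97M-V/def2-TZVP//B3LYP-D3(BJ)/def2-SVP in the gas phase. Beside it stands a 22.9 kcal/mol barrier in electronic energy above the complex of the two partners at B3LYP-D3(BJ)/def2-SVP in the gas phase. The blind forecast of 27.0 kcal/mol for the barrier in electronic energy above the complex of the two partners at B3LYP-D3(BJ)/def2-SVP in the gas phase was 4.1 kcal/mol too high.

Do the four bonds change together or one after the other? The blind forecast that C5-C2 would change before N6-C9 along the path holds: along the path C5-C2 changes before N6-C9. For the other new bond, along the path C9-C4 changes before N6-C9. Next come the bonds to N1 and N6. Along the path N6-C9 and C5-N1 change together. In figures, C5-N1 is half changed at 68% of the stretch of the path in which the bonds change, and N6-C9 is half changed at 67% of that stretch.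

Then look again at C5-N1 and N6-C9. At 99% of the stretch of the path in which the bonds change the electronic energy at B3LYP-D3(BJ)/def2-SVP in the gas phase is 63.8 kcal/mol below the complex of the two partners, with C5-C2 at 1.42 Å (bond order 1.27), C9-C4 at 1.41 Å (1.37), C5-N1 at 2.26 Å (0.10), N6-C9 at 2.34 Å (0.08). The point at 99% of that stretch is not the path's end: its energy stands 32.8 kcal/mol above the minimum at the product end of the path. The step carries a reaction energy of -96.6 kcal/mol in electronic energy between the minima at the two ends of the path at B3LYP-D3(BJ)/def2-SVP in the gas phase. The blind forecast that the path would run in two stages holds: the path runs in two stages through a single transition state, with no minimum between them.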